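Start with what the drawings show at the reacting carbons. In `[CH2:8]=[CH:9]/[CH:3]=[CH:4]\Cl` the chlorine is on C4, one end of the diene, and the other end, C8, is a plain methylene carrying only hydrogens. In `C/[CH:7]=[CH:1]\C#N` the two carbons of the double bond each carry one group: the cyano group on C1 and a methyl group on C7. The product `C[C@H]1CC=C[C@H](Cl)[C@H]1C#N` is a six-membered ring with chlorine, cyano and methyl on three neighbouring ring carbons.

Two bonds form, C8-C7 and C4-C1. In the same step, C9-C3 rises to a double bond, while C8-C9, C3-C4 and C7-C1 each drop to a single bond. The transition state is endo, and its reacting atoms form a ring of six atoms.

How high is the climb to that saddle point? When I quote a barrier to a colleague, I also have to say where the count began and which method supplied the energy. Does the number move with the starting point? Does it move with the method?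

Barriers are counted from the separated molecules; unless something else is named they are given in electronic energy, in the gas phase, at ωB97M-V/def2-TZVP//B3LYP-D3(BJ)/def2-SVP. On that footing, the calculation places the step at a 27.3 kcal/mol barrier in electronic energy above the separated molecules at ωB97M-V/def2-TZVP//B3LYP-D3(BJ)/def2-SVP in the gas phase.

Two separate compounds go into the reaction, and they make one starting point. The path has another one, the minimum at its reactant end. Start the count there, and the same saddle point carries a 28.6 kcal/mol barrier in electronic energy above the complex of the two partners at ωB97M-V/def2-TZVP//B3LYP-D3(BJ)/def2-SVP in the gas phase. As for the gap between the two zeros, counted from the complex of the two partners the barrier in electronic energy at B3LYP-D3(BJ)/def2-SVP in the gas phase is 3.0 kcal/mol higher than counted from the separated molecules. Keep basis-set superposition in mind: with a double-zeta basis, partners that sit close use each other's basis functions, so the complex and the saddle point both come out a few kcal/mol too low relative to the separated molecules.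

Now keep the zero and the structures fixed and change just the method used for the energy. With the saddle point and the minima on both sides kept as optimised at B3LYP-D3(BJ)/def2-SVP, the barrier in electronic energy above the separated molecules in the gas phase comes to 20.6 kcal/mol at B3LYP-D3(BJ)/def2-SVP, 20.7 kcal/mol at B3LYP-D3(BJ)/6-31G(d), 23.4 kcal/mol at M06-2X/6-31G(d), 28.9 kcal/mol at ωB97X-D/def2-TZVP and 27.3 kcal/mol at ωB97M-V/def2-TZVP.

Each of these can also be read against the method that produced the geometries. Start with the first neighbour in that row: in electronic energy in the gas phase, the change from B3LYP-D3(BJ)/def2-SVP to B3LYP-D3(BJ)/6-31G(d)//B3LYP-D3(BJ)/def2-SVP moves the barrier, counted from the separated molecules, by 0.1 kcal/mol, which counts as about the same. Next along the row, in electronic energy in the gas phase, the change from B3LYP-D3(BJ)/def2-SVP to M06-2X/6-31G(d)//B3LYP-D3(BJ)/def2-SVP raises the barrier, counted from the separated molecules, by 2.8 kcal/mol. Then, for the next entry, in electronic energy in the gas phase, the change from B3LYP-D3(BJ)/def2-SVP to ωB97X-D/def2-TZVP//B3LYP-D3(BJ)/def2-SVP raises the barrier, counted from the separated molecules, by 8.4 kcal/mol.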